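I start with what is drawn. One partner is ethane, `[CH3:8][CH3:2]`. Its two carbons are C2 and C8, each a methyl end, and each carries one hydrogen that matters: H2 on C2, H8 on C8. The other partner is an imine, `[H]/[N:5]=[C:1](/C)C(N)O`. C1 is doubly bonded to N5. N5 carries a single hydrogen. C1 carries a methyl group and a carbon that holds both an amino group and a hydroxy group.

Now the products. I see `[CH2:8]=[CH2:2]` and `C[CH:1](C(N)O)[NH2:5]`. Ethane has given up two hydrogens and the imine has taken them. I commit to the bookkeeping. C8-H8 breaks. C2-H2 breaks. C1-H8 forms. N5-H2 forms. Between the two ethane carbons, C2-C8 rises to a double bond. On the other side, C1-N5 drops to a single bond. I count the reacting atoms round: C1, N5, H2, C2, C8, H8, and back to C1. That is a ring of six atoms at the transition state.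

My questions are plain. Where on the path does the transition state lie? Which of the two hydrogens has come further across there? How high is the barrier? And does the path run through one stage or through several?

I need conventions before any number. On energies, what follows is electronic energy at B3LYP-D3(BJ)/def2-SVP in the gas phase wherever nothing else is named, with each barrier counted from the complex of the two partners. On the electronic bookkeeping, the charges are IAO charges and the bond orders are of Wiberg's kind, in the IAO basis.

I walk from the reactant end. I watch the two hydrogens, each still held by its ethane carbon, and the gaps to C1 and to N5. The calculation finds that at 24% of the stretch of the path in which the bonds change the electronic energy at B3LYP-D3(BJ)/def2-SVP in the gas phase is 27.1 kcal/mol above the complex of the two partners, with C1-H8 at 1.73 Å (bond order 0.09), N5-H2 at 1.61 Å (0.13), C8-H8 at 1.11 Å (0.87), C2-H2 at 1.12 Å (0.82).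

Next I want the top of the path. Its place is what I asked for, and the transition state comes at 47% of the stretch of the path in which the bonds change. As a verdict on that place, judged by how far the bond changes have come, the transition state is central.

Now the two hydrogens at that top. I take H2 against H8, on the forming side. Computed bond orders say that at the transition state, C1-H8 is less advanced than N5-H2. Then I cross the pairs. N5-H2 is further along than C8-H8 at the transition state. On the breaking side of H2, C2-H2 is further along than C8-H8 at the transition state, and at the transition state, C1-H8 is less advanced than C2-H2.

How many stages? In the calculation, the path has a single stage.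

Now the height. The saddle point stands at a barrier of 47.9 kcal/mol in electronic energy above the complex of the two partners at B3LYP-D3(BJ)/def2-SVP in the gas phase. A second energy on the same geometry comes out as a barrier of 55.0 kcal/mol in electronic energy above the complex of the two partners at ωB97M-V/def2-TZVP//B3LYP-D3(BJ)/def2-SVP in the gas phase.

I go on to the product end. There I look at the new bonds on C1 and N5, and at how far each hydrogen now stands from its old ethane carbon. At that end of the walk, at 99% of the stretch of the path in which the bonds change the electronic energy at B3LYP-D3(BJ)/def2-SVP in the gas phase is 23.2 kcal/mol above the complex of the two partners, with C1-H8 at 1.10 Å (bond order 0.85), N5-H2 at 1.02 Å (0.90), C8-H8 at 1.81 Å (0.07), C2-H2 at 2.19 Å (0.02).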